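`C[C:6](C)=[C:5](N)N=[C:3](N)[NH2:1]`

The reactant is `C[C:6](C)=[C:5](N)[N:8]=[C:3](N)N`. C6 carries two methyl groups and stands in a double bond to C5. C5 carries an amino group and is bonded to N8. N8 stands in a double bond to C3, and C3 carries two amino groups. In channel 1, the nitrogen of one of these amino groups has the label N1.

Which bonds change? Channel 2 is drawn as `C[C:6](C)=[C:5](N)[N:8]=[C:3](N)N>>C[C:6]1(C)[C:3](N)(N)[N:8]=[C:5]1N`. C3-C6 forms. C5-C6 drops to a single bond, C5-N8 rises to a double bond, and C3-N8 drops to a single bond. The product has a four-membered ring.

Channel 1 is drawn as `C[C:6](C)=[C:5](N)N=[C:3](N)[NH2:1]>>C[C:6](C)([C@:5]1(N)N=[C:3]1N)[NH2:1]`. C5-C3 forms and C6-N1 forms, while C3-N1 breaks and C5-C6 drops to a single bond. The product has a three-membered ring of two carbons and one nitrogen. At the transition state of each channel, the reacting atoms form a ring of four atoms.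

What would one expect from the structures alone? The forecaster reasoned that channel 2 would make one bond in a familiar four-electron ring closure. The forecaster judged that channel 1 would be much more demanding. It reasoned that losing one carbon-nitrogen bond, making another at a distant carbon and closing the ring of its product would cost far more than the ring closure of channel 2. It expected a badly contorted geometry for that saddle point. The forecaster expected that channel 2 would have the lower barrier, and it guessed a size for the gap.

On the energies: what follows is electronic energy at B3LYP-D3/TZVP in the gas phase wherever nothing else is named, with each barrier counted from the reactant as the data set optimised it on its own. The energies are the RGD1 data set's own, at B3LYP-D3/TZVP; the set assigned each saddle point to its reaction with a trained classifier and reports no path followed from any of them at a DFT level; bond orders and charges are ours, at B3LYP-D3(BJ)/def2-SVP on the data set's geometries. The blind forecast that channel 2 would have the lower barrier holds: the barrier in electronic energy at B3LYP-D3/TZVP in the gas phase (above the reactant as the data set optimised it on its own) on channel 2, 40.2 kcal/mol, is lower than that on channel 1, 96.8 kcal/mol. Turning to the size of the gap: the blind forecast of 25.0 kcal/mol for the gap by which channel 2 would lie below the other, both barriers taken in electronic energy at B3LYP-D3/TZVP in the gas phase (above the reactant as the data set optimised it on its own), came out 31.6 kcal/mol too small.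

Which channel has the lower barrier, and by how much? In the calculation, channel 2 has the lower barrier of the two channels told here, and the barrier in electronic energy at B3LYP-D3/TZVP in the gas phase (above the reactant as the data set optimised it on its own) of channel 2 lies 56.6 kcal/mol below that of channel 1.

What of the products? Computed for both channels, the reaction energy in electronic energy at B3LYP-D3/TZVP in the gas phase (between the molecules of the two sides, each as the data set optimised it on its own) on channel 2, 15.3 kcal/mol, is lower than that on channel 1, 32.3 kcal/mol.

What do the saddle points look like? The bond orders are of Wiberg's kind, in the IAO basis, at B3LYP-D3(BJ)/def2-SVP on the data set's geometries. The transition state is central in both channels. Channel 2 has one forming bond to follow: C3-C6 has made 41% of its change in bond order at the transition state of channel 2.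

And channel 1, with its three forming and breaking bonds? Here C5-C3 has made 82% of its change in bond order at the transition state of channel 1, C6-N1 has made 41% of its change in bond order, and C3-N1 has made 30% of its change in bond order. The three forming and breaking bonds have made 51% of their change in bond order on average, and that saddle point shows a synchronicity of 0.70 at the transition state of channel 1. At the transition state of channel 1, C6-N1 is less advanced than C5-C3, and at the transition state of channel 1, C5-C3 is further along than C3-N1.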